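Look at the two molecules as drawn before you think about any energy. The first is `C[C:4]#[N+:5][O-:3]`: a methyl group sits on C4, C4 is triply bonded to N5, N5 carries the formal positive charge, and O3 at the end carries the formal negative charge. The second is `CN(C)/[CH:8]=[CH:9]/C#N`: a carbon-carbon double bond, with a dimethylamino group on C8 and a cyano group on C9. The product is `CN(C)[C@H:8]1[C:4](C)=[N:5][O:3][C@@H:9]1C#N`, a ring of five atoms in which the methyl, dimethylamino and cyano groups each stay on the atom that bore them at the start.

Which bonds must change? Two new ones appear: C4-C8 forms and O3-C9 forms. Inside the first molecule, the triple bond C4-N5 is drawn double in the product. In the second molecule, C8-C9 drops to a single bond. At the transition state the reacting atoms form a ring of five atoms.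

That leaves you with three questions. Where on the path does the transition state lie? How high is it? And do the two new bonds change together or one after the other?

Two conventions are needed for the walk along the path. For the energies: unless something else is named, an energy here is an electronic energy at B3LYP-D3(BJ)/def2-SVP in the gas phase, and a barrier is counted from the complex of the two partners. For the bonding: the bond orders are of Wiberg's kind, in the IAO basis and the charges are IAO charges.

Now start on the reactant side and watch the two gaps that have to close, carbon to carbon and oxygen to carbon. 26% into the stretch of the path in which the bonds change, the electronic energy at B3LYP-D3(BJ)/def2-SVP in the gas phase stands at 27.2 kcal/mol above the complex of the two partners; C4-C8 is 2.18 Å long (bond order 0.25), O3-C9 is 2.36 Å long (0.15).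

Where is the top? In the calculation, the transition state lies at 36% of the stretch of the path in which the bonds change. How high is it? The path's own summit is a 28.7 kcal/mol barrier in electronic energy above the complex of the two partners at B3LYP-D3(BJ)/def2-SVP in the gas phase. Single-point energies on the same geometries yield a 30.7 kcal/mol barrier in electronic energy above the complex of the two partners at ωB97M-V/def2-TZVP//B3LYP-D3(BJ)/def2-SVP in the gas phase.

Go on past the summit toward the product, and look again at the same two contacts. Ask yourself what each one is at this stage, a bond or still a gap, and read the energy beside them. 74% into the stretch of the path in which the bonds change, the electronic energy at B3LYP-D3(BJ)/def2-SVP in the gas phase stands at 11.0 kcal/mol above the complex of the two partners; C4-C8 is 1.61 Å long (bond order 0.87), O3-C9 is 1.93 Å long (0.63).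

You have now seen both new bonds at two places on the path, with their lengths and bond orders side by side. What about the sequence, the last of your three questions? The computed bond orders settle it: along the path O3-C9 lags behind C4-C8.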